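`CC(C)(C)[C:3](/[CH:4]=[CH:2]\[CH:7]=[CH2:6])=[O:8]`

A tert-butyl group sits on the carbonyl carbon C3, and the other end of the chain is the unsubstituted methylene carbon C6: `CC(C)(C)[C:3](/[CH:4]=[CH:2]\[CH:7]=[CH2:6])=[O:8]>>CC(C)(C)[C:3]1=[CH:4][CH:2]=[CH:7][CH2:6][O:8]1`.

As drawn, from left to right, this step is a 6 pi electrocyclic ring closure.

What stands on the left? An open-chain ketone with O8 double-bonded to C3. From C3, a chain of four carbons runs through C4, C2 and C7 to C6, and it carries two carbon-carbon double bonds, C2-C4 and C6-C7. The C2-C4 double bond is drawn cis, with C3 and C7 on the same side of it.

What stands on the right? A single ring of six atoms, five carbons and O8, in which O8 lies between C3 and C6. Both sides are neutral and are isomers of each other.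

Which bonds change in the drawing? C6-O8 is the new bond, and it closes the ring. No bond breaks outright. C3-O8 drops to a single bond, and so do C2-C4 and C6-C7. C4-C3 rises to a double bond, and so does C7-C2.

What sits at the reacting atoms besides these bonds? C6 bears two hydrogens, at one end of the new bond. C4, C2 and C7 each bear one hydrogen, and none of the three has a substituent.

Both reaction energies are differences between the reactant and the product, each at its lowest located minimum, product side less reactant side; geometries, harmonic frequencies and energies are all computed at B3LYP-D3(BJ)/def2-SVP in the gas phase; in this class one molecule becomes another; free energies are for ideal gases at 298.15 K, each species at 1 atm.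

This step's reaction energy is -0.3 kcal/mol in electronic energy and 3.1 kcal/mol in free energy: a correction of +3.4 kcal/mol.

Zero-point energy and thermal enthalpy give +0.9 kcal/mol of the correction, the entropy term +2.5 kcal/mol.

For the 14,077 computed steps of whatever class in which one molecule becomes another, the largest with 26 non-hydrogen atoms, the correction has a median of 0.0 kcal/mol, and four in five lie between -1.7 kcal/mol and +2.8 kcal/mol; without a class to go by, the estimate is the electronic reaction energy itself, give or take 2.8 kcal/mol.

+3.2 kcal/mol is the median correction of 178 counted steps of this one class; four in five of them lie from +2.7 kcal/mol to +3.6 kcal/mol; this step lies inside that range.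

The finer rule puts the reaction energy in free energy of a further step of the class at its electronic reaction energy plus 3.2 kcal/mol, margin 0.5 kcal/mol (how far that range reaches from its median); neither margin says how accurate a reaction energy is at this level: each measures the spread of the correction.

This step by the coarser rule: -0.3 kcal/mol unchanged, against 3.1 kcal/mol from the calculation, a gap of 3.4 kcal/mol, outside that rule's margin of 2.8 kcal/mol.

By the class's median, -0.3 kcal/mol plus 3.2 kcal/mol, the estimate for this step is 2.9 kcal/mol: a gap of 0.2 kcal/mol to the computed 3.1 kcal/mol, inside the class's margin of 0.5 kcal/mol; of the two the class's rule lands nearer.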